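`CO[C:6]1=[CH:1]C[CH:4]=[CH:5]1.c1coc(C[CH:3]=[O:8])n1`

Which number do I quote when someone asks for "the barrier" of this step?

Begin with the ring of six atoms in which the bonds change at the exo transition state: C1, C6, C5, C4, O8 and C3. The step as drawn is `CO[C:6]1=[CH:1]C[CH:4]=[CH:5]1.c1coc(C[CH:3]=[O:8])n1>>CO[C:6]1=[CH:5][C@H:4]2C[C@@H:1]1[C@H:3](Cc1ncco1)[O:8]2`. The step drawn here, read from left to right, is a hetero-Diels-Alder reaction of a diene with a heterodienophile. C1, C6, C5 and C4 are the four diene carbons, with the methoxy group on C6, while C3 and O8 are the aldehyde carbon and its oxygen. Two new bonds close the ring: C1-C3 forms and C4-O8 forms. C6-C5 rises to a double bond, while C1-C6, C5-C4 and C3-O8 each drop to a single bond.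

So, how high is the saddle point on the way to that product? And what happens to the number when the kind of energy, the level of theory or the medium changes?

We need a starting convention. Unless the sentence names something else, read every energy as electronic energy at ωB97M-V/def2-TZVP on geometries from B3LYP-D3(BJ)/def2-SVP in the gas phase and every barrier as measured from the separated molecules. On that footing the step has a 14.1 kcal/mol barrier above the separated molecules, in electronic energy at ωB97M-V/def2-TZVP//B3LYP-D3(BJ)/def2-SVP in the gas phase.

Now go through the kinds of energy one at a time. The first correction brings a 16.7 kcal/mol barrier above the separated molecules, in electronic energy with zero-point energy at ωB97M-V/def2-TZVP//B3LYP-D3(BJ)/def2-SVP in the gas phase. The enthalpy of activation is the heat content of the saddle point minus that of the separated molecules, with vibrational and thermal energy counted in. Its entry is a 15.9 kcal/mol barrier above the separated molecules, in enthalpy at ωB97M-V/def2-TZVP//B3LYP-D3(BJ)/def2-SVP in the gas phase. Passing on, the step carries a 29.6 kcal/mol barrier above the separated molecules, in free energy (harmonic, 1 atm) at ωB97M-V/def2-TZVP//B3LYP-D3(BJ)/def2-SVP in the gas phase. The treatment of the low modes is the next choice, and it leads to a 30.6 kcal/mol barrier above the separated molecules, in free energy (low modes after Grimme, 1 atm) at ωB97M-V/def2-TZVP//B3LYP-D3(BJ)/def2-SVP in the gas phase. Then comes the standard state, which leads to a 27.7 kcal/mol barrier above the separated molecules, in free energy (harmonic, 1 M) at ωB97M-V/def2-TZVP//B3LYP-D3(BJ)/def2-SVP in the gas phase. Its counterpart with the other treatment of the low modes is a 28.7 kcal/mol barrier above the separated molecules, in free energy (low modes after Grimme, 1 M) at ωB97M-V/def2-TZVP//B3LYP-D3(BJ)/def2-SVP in the gas phase.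

Next, hold the structures still and change only the method. Keeping the structures of the saddle point and of the minima on both sides as B3LYP-D3(BJ)/def2-SVP gave them, the barrier in electronic energy above the separated molecules in the gas phase is 9.7 kcal/mol at B3LYP-D3(BJ)/def2-SVP, 15.6 kcal/mol at M06-2X/def2-TZVP, 6.7 kcal/mol at PBE0-D3(BJ)/def2-SVP, 11.7 kcal/mol at ωB97X-D/def2-SVP and 14.1 kcal/mol at ωB97M-V/def2-TZVP. Now take the methods in turn. To begin with, with B3LYP-D3(BJ)/def2-SVP as the reference, M06-2X/def2-TZVP//B3LYP-D3(BJ)/def2-SVP gives a barrier, counted from the separated molecules, that is 5.9 kcal/mol higher, in electronic energy in the gas phase. Going on, with B3LYP-D3(BJ)/def2-SVP as the reference, PBE0-D3(BJ)/def2-SVP//B3LYP-D3(BJ)/def2-SVP gives a barrier, counted from the separated molecules, that is 3.0 kcal/mol lower, in electronic energy in the gas phase. Likewise, with B3LYP-D3(BJ)/def2-SVP as the reference, ωB97X-D/def2-SVP//B3LYP-D3(BJ)/def2-SVP gives a barrier, counted from the separated molecules, that is 2.0 kcal/mol higher, in electronic energy in the gas phase.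

The medium is the remaining choice, and there are four cases to go through. Take the polar solvent's pair of models: going from the gas phase to a conductor-like polarizable continuum model of acetonitrile at B3LYP-D3(BJ)/def2-SVP, in electronic energy, raises the barrier, counted from the separated molecules, by 1.8 kcal/mol. Then, going from the gas phase to the SMD (solvation model based on density) continuum model of acetonitrile at B3LYP-D3(BJ)/def2-SVP, in electronic energy, raises the barrier, counted from the separated molecules, by 2.8 kcal/mol. For the other solvent, going from the gas phase to a conductor-like polarizable continuum model of toluene at B3LYP-D3(BJ)/def2-SVP, in electronic energy, moves the barrier, counted from the separated molecules, by 1.0 kcal/mol: the two values count as about the same. Its second case is this: going from the gas phase to the SMD (solvation model based on density) continuum model of toluene at B3LYP-D3(BJ)/def2-SVP, in electronic energy, raises the barrier, counted from the separated molecules, by 1.6 kcal/mol.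

Where does the step lead? The path ends with a reaction energy that comes to -3.0 kcal/mol between the minima at the two ends of the path, in electronic energy at B3LYP-D3(BJ)/def2-SVP in the gas phase. The step also has a reaction energy that comes to -7.0 kcal/mol between the minima at the two ends of the path, in electronic energy at ωB97M-V/def2-TZVP//B3LYP-D3(BJ)/def2-SVP in the gas phase.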